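`CC(=O)OC[C:2](=[C:3]=[O:9])[C:4](C)=[O:6].FC(F)(F)[CH:1]=[O:7]>>CC(=O)OC[C:2]1=[C:4](C)[O:6][C@H:1](C(F)(F)F)[O:7][C:3]1=[O:9]`

`C[C:4](=[O:6])[C:2](CC#N)=[C:3]=[O:9].FC(F)(F)[CH:1]=[O:7]>>C[C:4]1=[C:2](CC#N)[C:3](=[O:9])[O:7][C@@H:1](C(F)(F)F)[O:6]1`

As drawn, from left to right, either reaction is a [4+2] cycloaddition of an alpha-oxoketene with a carbonyl compound to a 1,3-dioxin-4-one.

Both reactions use the same aldehyde, trifluoroacetaldehyde, and the same reacting framework. The aldehyde carbon is C1, which carries a hydrogen and a trifluoromethyl group, and its carbonyl oxygen is O7. The other partner is a ketene in each case: C2 is double-bonded to C3, and C3 is double-bonded to O9. C2 also carries an acetyl group, with C4 as its carbonyl carbon, O6 as its oxygen and a methyl group on C4.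

Two new bonds form, O6-C1 and C3-O7. No bond breaks outright and no atom leaves: the two molecules simply join. C1-O7 drops to a single bond, O6-C4 drops to a single bond, C2-C3 drops to a single bond, and C4-C2 rises to a double bond.

The one group that changes is the third substituent on C2, an atom that takes on no new partner but has its bonds to C3 and C4 rewritten. In the acetoxymethyl member it is a methylene carrying an acetate ester through oxygen; in the cyanomethyl member it is a methylene carrying a cyano group. Either way, that methylene is bonded directly to C2.

Each product is a six-membered ring containing two oxygens. In it, C1 sits between O6 and O7 and keeps its trifluoromethyl group, while O9 stays outside the ring as the carbonyl oxygen on C3. The varied group stays on C2, now double-bonded to C4.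

The energies at both levels rest on the geometries optimised at B3LYP-D3(BJ)/def2-SVP; electronic energy and the gas phase apply to every barrier here; for either member a barrier is the height above the separated molecules; two barriers that lie 1.0 kcal/mol or less apart count as too close to call.

For the acetoxymethyl member the barrier at M06-2X/def2-TZVP is 7.1 kcal/mol, for the cyanomethyl member it is 4.9 kcal/mol; the gap is 2.2 kcal/mol, and the lower barrier is the cyanomethyl member's.

At ωB97M-V/def2-TZVP, the acetoxymethyl member has a barrier of 5.4 kcal/mol and the cyanomethyl member one of 3.5 kcal/mol; between the two lies a gap of 1.9 kcal/mol, the cyanomethyl member being the lower.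

The barriers move by -1.7 kcal/mol for the acetoxymethyl member and by -1.4 kcal/mol for the cyanomethyl member between M06-2X/def2-TZVP and ωB97M-V/def2-TZVP: the gap (the cyanomethyl member's barrier less the acetoxymethyl member's) goes from -2.2 kcal/mol to -1.9 kcal/mol and so moves by 0.3 kcal/mol.

For the 628 pairs counted in this class, which 377 reactions make up, the sizes of the moves have these medians: 1.3 kcal/mol for a barrier, 0.3 kcal/mol for a gap; for eight of ten gaps the move is 0.6 kcal/mol or less; of the 302 pairs whose gap is called at M06-2X/def2-TZVP, the order at ωB97M-V/def2-TZVP is the same in 245, the reverse in none and too close to call in 57; this pair is one of those counted.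

If a further pair of this class is in question, the estimate of the gap at ωB97M-V/def2-TZVP is the gap at M06-2X/def2-TZVP, to within 0.6 kcal/mol in eight cases of ten; against a gap's 0.3 kcal/mol, a barrier's own median move is 1.3 kcal/mol: twice as much or more; these numbers are on the change of level alone, not on how true either level is.

This pair's own move of the gap, 0.3 kcal/mol, lies within the 0.6 kcal/mol that covers eight cases of ten; the order of the two holds, with the cyanomethyl member the lower at M06-2X/def2-TZVP as at ωB97M-V/def2-TZVP.

How often such an estimate holds was counted on some computed cases of the class; for further cases it may hold less often.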